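Notes to self on what "the barrier" of this cycloaddition means. Start from the drawings: the diene `[CH2:9]=[CH:5]/[CH:7]=[CH:4]/C1CC1` carries a cyclopropyl group on C4, while its other end, C9, is a plain methylene. In the partner `N#C/[CH:2]=[CH:6]/C#N`, C2 and C6 each bear one cyano group, on opposite sides of the double bond. C9-C2 forms and C4-C6 forms, and the reacting atoms make a ring of six atoms at the saddle point. C9-C5, C7-C4 and C2-C6 each drop to a single bond, and C5-C7 rises to a double bond. The product is `N#C[C@@H]1[C@@H](C#N)CC=C[C@H]1C1CC1`.

The forecaster reasoned that the cyclopropyl group should push electron density into the diene and that the two cyano groups should pull the partner's empty orbital down. That orbital pairing was expected to keep the climb moderate, and the forecaster thought that the group next to C4 and the turning of the diene into its reactive shape would add something on top. For the reaction energy the forecaster argued that trading two pi bonds for two sigma bonds should release a lot, and it reasoned that lost conjugation would be partly made up by the new ring.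

Convention before any number: energies are given in electronic energy at ωB97M-V/def2-TZVP//B3LYP-D3(BJ)/def2-SVP in the gas phase, unless something else is named, and a barrier is counted from the separated molecules. For this saddle point the calculation gives a barrier in electronic energy above the separated molecules at ωB97M-V/def2-TZVP//B3LYP-D3(BJ)/def2-SVP in the gas phase that comes to 14.6 kcal/mol. The blind forecast of 17.0 kcal/mol for the barrier in electronic energy above the separated molecules at ωB97M-V/def2-TZVP//B3LYP-D3(BJ)/def2-SVP in the gas phase lies 2.4 kcal/mol over the calculated value. On the energy of the whole step, the blind forecast of -40.0 kcal/mol for the reaction energy in electronic energy between the separate, relaxed molecules of the two sides at ωB97M-V/def2-TZVP//B3LYP-D3(BJ)/def2-SVP in the gas phase lies 7.0 kcal/mol over the calculated value.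

Now the starting point of the count. With the other zero, the same saddle point has a barrier in electronic energy above the complex of the two partners at ωB97M-V/def2-TZVP//B3LYP-D3(BJ)/def2-SVP in the gas phase that comes to 16.1 kcal/mol. At the geometry's own level, counted from the complex of the two partners the barrier in electronic energy at B3LYP-D3(BJ)/def2-SVP in the gas phase is 3.1 kcal/mol higher than counted from the separated molecules. The depth of the complex is no sharp number here: in a double-zeta basis close partners borrow each other's basis functions, and that lowers both the complex and the transition state by a few kcal/mol against the separated molecules.

Next the level of theory, geometries unchanged: on the geometries optimised at B3LYP-D3(BJ)/def2-SVP, the saddle point's and those of the minima on both sides, the barrier in electronic energy above the separated molecules in the gas phase comes to 9.2 kcal/mol at B3LYP-D3(BJ)/def2-SVP, 20.1 kcal/mol at B3LYP/6-31G(d), 7.2 kcal/mol at PBE0-D3(BJ)/def2-SVP, 13.8 kcal/mol at ωB97X-D/6-311+G(d,p) and 14.6 kcal/mol at ωB97M-V/def2-TZVP. Written as shifts: set against B3LYP-D3(BJ)/def2-SVP, B3LYP/6-31G(d)//B3LYP-D3(BJ)/def2-SVP raises the barrier, counted from the separated molecules, by 10.9 kcal/mol, both in electronic energy in the gas phase. Likewise, set against B3LYP-D3(BJ)/def2-SVP, PBE0-D3(BJ)/def2-SVP//B3LYP-D3(BJ)/def2-SVP lowers the barrier, counted from the separated molecules, by 2.0 kcal/mol, both in electronic energy in the gas phase. Then set against B3LYP-D3(BJ)/def2-SVP, ωB97X-D/6-311+G(d,p)//B3LYP-D3(BJ)/def2-SVP raises the barrier, counted from the separated molecules, by 4.6 kcal/mol, both in electronic energy in the gas phase.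

Solvent models come at the end. For acetonitrile, going from the gas phase to the SMD (solvation model based on density) continuum model of acetonitrile at B3LYP-D3(BJ)/def2-SVP, in electronic energy, moves the barrier, counted from the separated molecules, by 0.2 kcal/mol, which counts as about the same. For toluene, going from the gas phase to the SMD (solvation model based on density) continuum model of toluene at B3LYP-D3(BJ)/def2-SVP, in electronic energy, moves the barrier, counted from the separated molecules, by 0.9 kcal/mol, which counts as about the same.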